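What do we have on the board? Here is the step as drawn: `c1cc(/[CH:2]=[CH:9]\[CH2:5][O:1][CH:6]=[CH2:3])co1>>c1cc([C@H:2]([CH2:3][CH:6]=[O:1])[CH:9]=[CH2:5])co1`. A furan ring sits on C2, which shares a double bond with C9. C9 is joined to the methylene carbon C5, and C5 is joined to the ether oxygen O1. O1 carries a vinyl group, with C6 next to the oxygen and C3 as its methylene end.

The step drawn here, read from left to right, is a Claisen-type [3,3]-sigmatropic rearrangement of an allyl vinyl or allyl aryl ether, sulfide or amine.

Reading across the arrow, C3-C2 forms and O1-C5 breaks. C6-O1 rises to a double bond and C5-C9 rises to a double bond. C3-C6 drops to a single bond and C9-C2 drops to a single bond. In the calculation, C3, C6, O1, C5, C9 and C2 make up a ring of six atoms at the saddle point, lying roughly as in the chair form of cyclohexane.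

Now our questions. How high does that saddle point lie? From which minimum do we count it? How far does the number move when we keep the geometries and change the level, and how far when we change the medium?

We begin by agreeing on terms: unless something else is named, an energy here is an electronic energy at ωB97M-V/def2-TZVP on geometries from B3LYP-D3(BJ)/def2-SVP in the gas phase, and a barrier is counted from the reactant at its lowest located minimum. On that footing, the calculation assigns this step a barrier of 35.6 kcal/mol in electronic energy above the reactant at its lowest located minimum at ωB97M-V/def2-TZVP//B3LYP-D3(BJ)/def2-SVP in the gas phase.

The minimum at the reactant end of the path is a starting point of its own. Counting from it, we write down a barrier of 33.4 kcal/mol in electronic energy above the minimum at the reactant end of the path at ωB97M-V/def2-TZVP//B3LYP-D3(BJ)/def2-SVP in the gas phase.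

Next we keep the structures and change the method, and the row on our board runs like this: on the geometries optimised at B3LYP-D3(BJ)/def2-SVP, the saddle point's and those of the minima on both sides, the barrier in electronic energy above the reactant at its lowest located minimum in the gas phase comes to 30.2 kcal/mol at B3LYP-D3(BJ)/def2-SVP, 34.8 kcal/mol at ωB97X-D/6-311+G(d,p), 37.4 kcal/mol at ωB97X-D/def2-SVP, 35.8 kcal/mol at ωB97X-D/def2-TZVP and 35.6 kcal/mol at ωB97M-V/def2-TZVP. We take the shifts one at a time. Set against B3LYP-D3(BJ)/def2-SVP, ωB97X-D/6-311+G(d,p)//B3LYP-D3(BJ)/def2-SVP raises the barrier, counted from the reactant at its lowest located minimum, by 4.6 kcal/mol, both in electronic energy in the gas phase. Next along the row, set against B3LYP-D3(BJ)/def2-SVP, ωB97X-D/def2-SVP//B3LYP-D3(BJ)/def2-SVP raises the barrier, counted from the reactant at its lowest located minimum, by 7.2 kcal/mol, both in electronic energy in the gas phase. The last shift on our board reads the same way round the triple-zeta entry: set against B3LYP-D3(BJ)/def2-SVP, ωB97X-D/def2-TZVP//B3LYP-D3(BJ)/def2-SVP raises the barrier, counted from the reactant at its lowest located minimum, by 5.6 kcal/mol, both in electronic energy in the gas phase.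

Then we swap the medium around the molecule. Going from the gas phase to a conductor-like polarizable continuum model of acetonitrile at B3LYP-D3(BJ)/def2-SVP, in electronic energy, lowers the barrier, counted from the reactant at its lowest located minimum, by 1.8 kcal/mol, and going from the gas phase to the SMD (solvation model based on density) continuum model of acetonitrile at B3LYP-D3(BJ)/def2-SVP, in electronic energy, lowers the barrier, counted from the reactant at its lowest located minimum, by 1.3 kcal/mol. We try one further medium with both models. Going from the gas phase to a conductor-like polarizable continuum model of toluene at B3LYP-D3(BJ)/def2-SVP, in electronic energy, moves the barrier, counted from the reactant at its lowest located minimum, by 0.9 kcal/mol, which counts as about the same, and going from the gas phase to the SMD (solvation model based on density) continuum model of toluene at B3LYP-D3(BJ)/def2-SVP, in electronic energy, moves the barrier, counted from the reactant at its lowest located minimum, by 0.6 kcal/mol, which counts as about the same.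

Where does the step lead? The path ends with a reaction energy of -13.0 kcal/mol in electronic energy between the minima at the two ends of the path at B3LYP-D3(BJ)/def2-SVP in the gas phase. The step also carries a reaction energy of -15.2 kcal/mol in electronic energy between the minima at the two ends of the path at ωB97M-V/def2-TZVP//B3LYP-D3(BJ)/def2-SVP in the gas phase.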